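`CS(=O)(=O)[N:4]=[N+:5]=[N-:7].CC(C)(C)OC[C:2]#[CH:9]`

Which groups sit on or next to the reacting atoms? On the azide side, N4 carries a methanesulfonyl group, bound through its sulfur, which also bears two oxygens and a methyl group. N5 stands in the middle of the nitrogen chain with a formal positive charge, and N7 stands at the end of the chain with a formal negative charge and no substituent. On the alkyne side, C9 carries a hydrogen, and C2 carries a methylene group bonded to an oxygen that bears a tert-butyl group. The two molecules are `CS(=O)(=O)[N:4]=[N+:5]=[N-:7]` and `CC(C)(C)OC[C:2]#[CH:9]`, and the step as drawn is `CS(=O)(=O)[N:4]=[N+:5]=[N-:7].CC(C)(C)OC[C:2]#[CH:9]>>CC(C)(C)OC[c:2]1[n:7][n:5][n:4](S(C)(=O)=O)[cH:9]1`.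

As drawn, from left to right, this step is a 1,3-dipolar cycloaddition of an azide to an alkyne.

Which atom joins which? N4, the azide end with the methanesulfonyl group, meets C9, the alkyne end with the hydrogen, and N4-C9 forms. N7, the azide end with no substituent, meets C2, the alkyne end with the methylene group, and N7-C2 forms. Two bonds form, and no bond breaks.

What becomes of the multiple bonds nearby? N4-N5 and N5-N7 are drawn as double bonds in the azide, and C9-C2 is drawn as a triple bond in the alkyne. All three stand as ring bonds in the product.

What is new in the product? It has a five-membered triazole ring, made up of N4, N5, N7, C2 and C9, and no formal charges. In that ring, N4 bears the methanesulfonyl group, C9 its hydrogen and C2 the tert-butoxymethyl chain.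

Counted from the separated molecules: electronic energies, gas phase, geometries from B3LYP-D3(BJ)/def2-SVP throughout. -6.1 kcal/mol: by so much this step's barrier moves from B3LYP/def2-SVP, 18.4 kcal/mol, to B3LYP-D3(BJ)/def2-SVP, 12.3 kcal/mol. For that change the class's median is -6.6 kcal/mol over 125 steps computed alike; eight of ten lie between -8.0 kcal/mol and -5.2 kcal/mol; this step lies inside that span. What to allow for on a next step of this class computed alike: 1.4 kcal/mol around the barrier at B3LYP/def2-SVP with the class's median added, as in eight of ten or more of these steps. For this step too the sum came within the allowance: 11.8 kcal/mol, 0.5 kcal/mol from its barrier at B3LYP-D3(BJ)/def2-SVP.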